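`c1coc(/[CH:7]=[CH:1]\[CH2:8][SiH3:6])c1`

Start with what hangs on the three carbons of the chain. C8 is a methylene carbon, and besides its two hydrogens and its link to C1 it carries a silyl group, whose silicon, Si6, has three hydrogens and nothing else on it. C1 is an alkene carbon with one hydrogen, and it stands in the middle of the chain, between C8 and C7. C7 is the other alkene carbon. It also has one hydrogen, and its remaining bond goes to a furan ring, at the ring carbon next to the oxygen. The furan has five ring atoms, four carbons and one oxygen, and it carries one substituent, this chain. The double bond is drawn cis, with the furan ring and C8 on the same side of it. The starting material is `[SiH3:6][CH2:8]/[CH:1]=[CH:7]\c1ccco1`, a three-carbon chain with silicon at one end and the furan at the other.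

In this step the silyl group moves from one end of the chain to the other. Si6-C7 forms and Si6-C8 breaks. Along the chain, C8-C1 rises to a double bond and C1-C7 drops to a single bond.

The product is `[CH2:8]=[CH:1][C@H:7]([SiH3:6])c1ccco1`, and both structures hold the same atoms. C7 is now a saturated carbon with four different groups on it: its hydrogen, the furan ring, the silyl group and a vinyl group made of C1 and C8. It is drawn as a stereocentre with one definite configuration. C8 has become the terminal methylene end of that vinyl group, and C1 keeps its one hydrogen. The furan ring stays on C7, as drawn in the starting material, and the silicon keeps its three hydrogens.

For this reaction's class there is a card, counted over 33 reactions that we computed ourselves; as drawn, each is a 1,3-silyl shift of an allylsilane, and each has a path that joins its two ends; all of them start from an (E)- or (Z)-3-substituted allylsilane with three hydrogens on silicon, an (E)-3-substituted allyldimethylsilane, or an (E)-crotylsilane with two hydrogens and an aryl or tert-butyl group on silicon; this reaction, of which the same holds, is not among them. Energies are electronic energies at ωB97M-V/def2-TZVP//B3LYP-D3(BJ)/def2-SVP in the gas phase; a barrier counts from the minimum at the reactant end of the path. From 45.4 kcal/mol to 49.9 kcal/mol run the middle eight tenths of the card's barriers; their median, 47.1 kcal/mol, is what the card estimates for this reaction. The card's test on itself: each member is left out in turn and given the median of the others; the mean absolute error is 1.8 kcal/mol, and 76% of the estimates lie within two kcal/mol. Computed for this reaction itself, the barrier is 49.3 kcal/mol. This barrier lies inside the span in which eight of ten of the card's barriers lie. The estimate came out 2.2 kcal/mol too low, a miss about as large as the card's mean error of 1.8 kcal/mol. At the saddle point, for Si6-C7 eight of ten of the card's reactions have 2.29 Å to 2.40 Å; their median, the estimate, is 2.36 Å, and the calculation gives 2.40 Å, 0.04 Å from it; for Si6-C8 eight of ten of the card's reactions have 2.33 Å to 2.49 Å; their median, the estimate, is 2.37 Å, and the calculation gives 2.44 Å, 0.07 Å from it. Judged by how far the bond changes have come, the transition state is central.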